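Student: How high is the barrier of this step, when one and the same saddle point can be quoted as several numbers?

Tutor: Start with the bonds, and read them off the drawing, `Clc1ccc([C:7]#[N+:3][S-:2])cc1.COC(=O)[CH:9]=[CH2:5]>>COC(=O)[C@@H:9]1[S:2][N:3]=[C:7](c2ccc(Cl)cc2)[CH2:5]1`. C7-C5 and S2-C9 form, C5-C9 drops to a single bond, and C7-N3 drops to a double bond. The step drawn here, read from left to right, is a 1,3-dipolar cycloaddition of a nitrile sulfide to an alkene. Two molecules go in, one ring comes out, and a single saddle point lies between them. Now the questions. In which kind of energy is the height of that saddle point quoted? From which starting point is it counted? And what does each of these choices do to the number?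

Let us fix a convention for a first figure: unless something else is named, an energy here is an electronic energy at ωB97M-V/def2-TZVP on geometries from B3LYP-D3(BJ)/def2-SVP in the gas phase, and a barrier is counted from the separated molecules. On that convention the saddle point carries a 5.3 kcal/mol barrier in electronic energy above the separated molecules at ωB97M-V/def2-TZVP//B3LYP-D3(BJ)/def2-SVP in the gas phase.

Now go through the kinds of energy, one at a time. Beside that bare figure stands a 6.2 kcal/mol barrier in electronic energy with zero-point energy above the separated molecules at ωB97M-V/def2-TZVP//B3LYP-D3(BJ)/def2-SVP in the gas phase. Next comes a 5.8 kcal/mol barrier in enthalpy above the separated molecules at ωB97M-V/def2-TZVP//B3LYP-D3(BJ)/def2-SVP in the gas phase. The free energy of activation is the Gibbs energy difference between the saddle point and the starting state, the quantity that goes into the rate of a step. Here the calculation has an 18.4 kcal/mol barrier in free energy (harmonic, 1 atm) above the separated molecules at ωB97M-V/def2-TZVP//B3LYP-D3(BJ)/def2-SVP in the gas phase. The low modes are a further choice, and their treatment brings a 19.5 kcal/mol barrier in free energy (low modes after Grimme, 1 atm) above the separated molecules at ωB97M-V/def2-TZVP//B3LYP-D3(BJ)/def2-SVP in the gas phase. The standard state is a choice as well, and with the harmonic treatment it leads to a 16.5 kcal/mol barrier in free energy (harmonic, 1 M) above the separated molecules at ωB97M-V/def2-TZVP//B3LYP-D3(BJ)/def2-SVP in the gas phase. With both choices made, the step carries a 17.6 kcal/mol barrier in free energy (low modes after Grimme, 1 M) above the separated molecules at ωB97M-V/def2-TZVP//B3LYP-D3(BJ)/def2-SVP in the gas phase.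

Then there is the starting point of the count. A second zero gives the same saddle point a 13.9 kcal/mol barrier in electronic energy above the complex of the two partners at ωB97M-V/def2-TZVP//B3LYP-D3(BJ)/def2-SVP in the gas phase. The free-energy figure with both choices made becomes a 15.1 kcal/mol barrier in free energy (low modes after Grimme, 1 M) above the complex of the two partners at ωB97M-V/def2-TZVP//B3LYP-D3(BJ)/def2-SVP in the gas phase.

Where does the step lead? The path has a reaction energy in electronic energy between the minima at the two ends of the path at B3LYP-D3(BJ)/def2-SVP in the gas phase that comes to -33.3 kcal/mol. It also has a reaction energy in electronic energy between the minima at the two ends of the path at ωB97M-V/def2-TZVP//B3LYP-D3(BJ)/def2-SVP in the gas phase that comes to -43.8 kcal/mol.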